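Let us put `C[C:7]#[C:1][C:9](C)(C)[CH:2]=O>>C[C:7](=[C:1]=[C:9](C)C)[CH:2]=O` on the board and begin where the forecaster began. The forecaster pictured the formyl carbon wandering from the quaternary carbon to the distant alkyne carbon in a single act, with the middle carbon serving as a hinge. It reasoned that the migrating carbon would have to bridge the two termini and that the bridge would be a cramped arrangement. The forecaster argued that a formyl group should migrate more willingly than an alkyl group would, since its carbonyl system and the oxygen lone pair could both take up and give back electron density at the bridging carbon. The forecaster thought that bending the linear alkyne toward the bridge would still cost energy, so a high barrier was expected. The forecaster judged the balance of bonds made and lost to be close to even, and it reasoned that the transition state should therefore be central. Both partial bonds were expected to be stretched beyond a single bond and alike in length, and the forecaster thought that the breaking one would be the marginally shorter of the two, since the quaternary carbon should give up its substituent reluctantly.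

Now we read the drawing ourselves. In the reactant `C[C:7]#[C:1][C:9](C)(C)[CH:2]=O` the aldehyde carbon C2 sits on C9, which also carries two methyl groups and the alkyne carbon C1. In the product `C[C:7](=[C:1]=[C:9](C)C)[CH:2]=O` C2 sits on C7. C2-C7 forms and C9-C2 breaks. At the saddle point the reacting atoms C9, C1, C7 and C2 make a ring of four atoms.

We start with the geometry of that ring and take the new bond as our opening question. The optimised saddle point has C2-C7 measuring 1.91 Å at the transition state, against C2-C7 measuring 1.49 Å at the product end of the path. On this distance, the blind forecast of 2.15 Å for C2-C7 at the transition state was 0.24 Å too long. Then we turn to the bond that is given up, where the path begins with C9-C2 measuring 1.54 Å at the reactant end of the path and arrives at C9-C2 measuring 1.98 Å at the transition state. The forecast of 2.08 Å for C9-C2 was 0.10 Å too long, which counts as a hit. The guess that the breaking bond would be the shorter partial bond did not hold, however, since it is the longer.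

How far along is each bond electronically? A word on definitions as we go: the charges are IAO charges and the bond orders are of Wiberg's kind, in the IAO basis, at B3LYP-D3(BJ)/def2-SVP. In the calculation, C2-C7 has covered 41% of the way to its product bond order at the transition state, and C9-C2 has covered 55% of the way to its product bond order. We can also write down that on average the two forming and breaking bonds stand at 48% of their change in bond order. Regarding the place of the saddle point on the path, the blind forecast that the transition state would be central holds: the transition state is central.

That leaves the height of the climb. Our convention for the energies: what follows is electronic energy at ωB97M-V/def2-TZVP on geometries from B3LYP-D3(BJ)/def2-SVP in the gas phase wherever nothing else is named, with each barrier counted from the minimum at the reactant end of the path. Across the three functionals, the barrier in electronic energy above the minimum at the reactant end of the path in the gas phase, always with the saddle point and the minima on both sides as optimised at B3LYP-D3(BJ)/def2-SVP, comes to 51.6 kcal/mol at B3LYP-D3(BJ)/def2-SVP, 52.4 kcal/mol at M06-2X/def2-TZVP and 53.9 kcal/mol at ωB97M-V/def2-TZVP. For the height itself, the blind forecast of 46.0 kcal/mol for the barrier in electronic energy above the minimum at the reactant end of the path at ωB97M-V/def2-TZVP//B3LYP-D3(BJ)/def2-SVP in the gas phase was 7.9 kcal/mol too low.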